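Could you walk me along this reaction, from the open chain to the ring?

Gladly. We begin at the reactant end of the path, where every bond stands as drawn on the left: `CC(=O)O[C:2](=[CH2:4])[CH-:5][N+:9](C)=[CH2:7]>>CC(=O)O[C:2]1=[CH:5][N:9](C)[CH2:7][CH2:4]1`.

Take the left-hand structure atom by atom. C2 carries the acetoxy group through its oxygen. C2 is joined by a double bond to C4, a methylene end, and by a single bond to C5. C5 is a carbon with one hydrogen and the formal negative charge. C5 is bonded to N9, which holds the formal positive charge and a methyl group, and N9 is joined by a double bond to C7, the second methylene end. So the chain runs C4, C2, C5, N9, C7, and its two methylene ends, C4 and C7, share no bond.

Now the right-hand structure. It holds a five-membered ring with the nitrogen in it, and it bears no formal charges.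

Compare the two drawings and you can list the changes. C7-C4 is the new bond, and it closes the ring. C2-C4 drops to a single bond, C5-C2 rises to a double bond, and N9-C7 drops to a single bond. The acetoxy group stays on C2 and the methyl group stays on N9.

The step drawn here, read from left to right, is a 1,5-electrocyclisation of a C-vinyl azomethine ylide.

We need two conventions for the walk. Barriers are counted from the minimum at the reactant end of the path; unless something else is named they are given in electronic energy, in the gas phase, at B3LYP-D3(BJ)/def2-SVP. The bond orders are of Wiberg's kind, in the IAO basis. Keep your eye on C7 and C4 throughout: these are the atoms that meet.

Along the path the bonds change in one stage. With that in hand, let us take the questions as the path raises them.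

Where does the transition state lie? The transition state comes at 34% of the stretch of the path in which the bonds change.

And how far has the bond change come by then? Judged by how far the bond change has come at the transition state, 32% (under 40% early, over 60% late), the transition state is early; the per cent of the stretch says where it lies on the way, which is another measure.

What do C7 and C4 look like at that point? 34% into the stretch of the path in which the bonds change, the electronic energy at B3LYP-D3(BJ)/def2-SVP in the gas phase stands at 10.5 kcal/mol above the minimum at the reactant end of the path; C7-C4 is 2.42 Å long (bond order 0.43).

How high is that climb? The climb comes out as a barrier in electronic energy above the minimum at the reactant end of the path at B3LYP-D3(BJ)/def2-SVP in the gas phase that comes to 10.5 kcal/mol. Beside it stands a barrier in electronic energy above the minimum at the reactant end of the path at ωB97M-V/def2-TZVP//B3LYP-D3(BJ)/def2-SVP in the gas phase that comes to 10.1 kcal/mol.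

How far along the stretch does the change in C7-C4 reach its midpoint? C7-C4 is half changed at 48% of the stretch of the path in which the bonds change.

Stay with C7-C4 to the close of that stretch. 100% into the stretch of the path in which the bonds change, the electronic energy at B3LYP-D3(BJ)/def2-SVP in the gas phase stands at 23.2 kcal/mol below the minimum at the reactant end of the path; C7-C4 is 1.66 Å long (bond order 0.96).

The point at 100% of that stretch is not the path's end: its energy stands 14.1 kcal/mol above the minimum at the product end of the path. The calculation gives a reaction energy in electronic energy between the minima at the two ends of the path at B3LYP-D3(BJ)/def2-SVP in the gas phase that comes to -37.3 kcal/mol.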